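What could the forecaster see? Only the drawn structures, the bonds that change, and the question. It saw no number. I start from the same place.

I fix the names before anything else: partner A is `[CH2-:6]/[N+:9](C)=[CH:2]/C#N`, which bears C2, C6 and N9, and partner B is `[CH:3]#[C:4]C`, which bears C3 and C4. The whole step is `C/[N+:9]([CH2-:6])=[CH:2]\C#N.C[C:4]#[CH:3]>>C[N:9]1[CH2:6][CH:3]=[C:4](C)[C@@H:2]1C#N`. In partner A, N9 sits between the methylene end C6 and the carbon C2. C2 bears the cyano group. In partner B, C3 is the terminal carbon and C4 bears the methyl group. Two new bonds must appear. C2-C4 forms. C6-C3 forms. The product `CC1=CCN(C)[C@H]1C#N` is a five-membered ring. That is all the drawing tells me.

Now the forecast. The forecaster thought that dipoles of this family react readily with alkynes. It reasoned that the cyano group would spread the charge of partner A and blunt its reactivity. It thought that partner B carries nothing to help the addition along. The barrier should therefore be of middling height, in the forecaster's view. On the geometry, the forecaster pictured the contact of C6 with C3 as the easier one, since neither carbon carries a substituent. It expected the C6-C3 distance to be the shorter of the two. The forecaster reasoned that C2-C4 joins two substituted carbons, so that distance should stay longer. The forecaster assumed a reactive dipole and a large release of energy. It concluded that the saddle point would come early, and that both new bonds should still be long there.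

I turn to the calculation. Geometry comes before energy. At the optimised saddle point I find C2-C4 at 2.52 Å at the transition state. The forecast of 2.45 Å for C2-C4 came out 0.07 Å too short, which counts as a hit. The other new contact is C6-C3 at 2.32 Å. For this distance, the forecast of 2.20 Å for C6-C3 came out 0.12 Å too short, which counts as a hit.

Next, the energy, and I need a convention: the level is ωB97M-V/def2-TZVP//B3LYP-D3(BJ)/def2-SVP in the gas phase and the energies are given in electronic energy, unless something else is named; a barrier is counted from the complex of the two partners. What does the climb cost? The computed path has a barrier in electronic energy above the complex of the two partners at ωB97M-V/def2-TZVP//B3LYP-D3(BJ)/def2-SVP in the gas phase that comes to 8.4 kcal/mol. On that height, the blind forecast of 13.0 kcal/mol for the barrier in electronic energy above the complex of the two partners at ωB97M-V/def2-TZVP//B3LYP-D3(BJ)/def2-SVP in the gas phase came out 4.6 kcal/mol too high. The far end of the path gives a reaction energy of -71.9 kcal/mol in electronic energy between the minima at the two ends of the path at ωB97M-V/def2-TZVP//B3LYP-D3(BJ)/def2-SVP in the gas phase.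

One question is left. Where on the path does the saddle point sit? I want bond orders for that, and they need a definition: charges are IAO charges and bond orders are Wiberg bond orders in the IAO basis, at B3LYP-D3(BJ)/def2-SVP. Then I take each bond in turn. C2-C4 has covered 20% of the way to its product bond order at the transition state. C6-C3 has covered 26% of the way to its product bond order. One figure covers the pair: on average the two forming bonds stand at 23% of their change in bond order. As to the position, the blind forecast that the transition state would be early holds: the saddle point is early.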